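What changes in the step `CC[C:3](CC(=O)C(F)(F)F)([CH2:6]C)[Se@:7](C)=[O:8]>>CC/[C:3](CC(=O)C(F)(F)F)=[CH:6]\C.C[Se:7][OH:8]`, and what can I say about its barrier?

Two bonds have to break and one has to form: H6-C6 and C3-Se7 break, and H6-O8 forms. As drawn, from left to right, this step is a selenoxide syn elimination. Take the reactant atom by atom. Se7 is a stereocentre as drawn, and it bears a methyl group, the oxygen O8 through a double bond, and the carbon C3. C3 carries no hydrogen. Its four neighbours are Se7, the ethyl group whose methylene carbon is C6, a second ethyl group, and a methylene group leading to a ketone carbonyl that carries a trifluoromethyl group. H6 is one of the two hydrogens on C6, and C6 also bears a methyl group. The reacting atoms lie along one chain, H6, C6, C3, Se7, O8, and its two ends are the pair that join.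

Two molecules come out of the step. In the alkene, C6-C3 rises to a double bond: C3 now bears the ethyl group and the ketone side chain, and C6 bears its methyl group and one hydrogen. In the other product, a selenenic acid, Se7-O8 drops to a single bond: Se7 bears its methyl group and O8, and O8 now bears the former H6.

Both barriers are electronic energies in the gas phase, counted from the reactant at its lowest located minimum, on geometries from B3LYP-D3(BJ)/def2-SVP. At B3LYP/def2-SVP this step's barrier is 16.7 kcal/mol, at B3LYP-D3(BJ)/def2-SVP 17.9 kcal/mol: a move by +1.2 kcal/mol. In its class the 151 steps computed alike have a median move of +0.8 kcal/mol; the middle eight tenths reach from +0.1 kcal/mol to +1.9 kcal/mol: this step lies inside that span. Here the allowance outweighs the class's median move, +0.8 kcal/mol; for a next step computed alike expect the barrier at B3LYP-D3(BJ)/def2-SVP within 1.1 kcal/mol of its barrier at B3LYP/def2-SVP plus the class's median: the sum lay that near in eight of ten or more of the steps counted. Left as they are, this step's two barriers are 1.2 kcal/mol apart; once the median is added the distance is 0.4 kcal/mol (the sum: 17.5 kcal/mol): within the allowance. This step belongs to the 151 steps counted. This step's barrier is better taken from ωB97M-V/def2-TZVP, which on the same geometries gives 26.2 kcal/mol.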